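The drawing starts from ethane and a carbodiimide that carries a formyl group on one nitrogen and a hydrogen on the other: `C[CH3:7].N=[C:5]=[N:8]C=O>>[H]/N=[C:5](/[NH:8]C=O)[CH2:7]C`. A carbon-carbon bond forms, a hydrogen-nitrogen bond forms, a carbon-hydrogen bond breaks and a carbon-nitrogen double bond becomes a single bond: this step and the other members of its class, steps that start from two molecules, taken from a public data set and computed anew, share this pattern of bonds. In the steps of one class the same bonds change and the same ones share an atom; the members have at most 10 non-hydrogen atoms. Ethane has no functional group. C7 is one of its two equivalent carbons, and it bears a methyl group and three hydrogens, one of which is H7. In the second molecule, C5 is the central carbon of the nitrogen-carbon-nitrogen chain; it is double-bonded to both nitrogens and carries no hydrogen of its own. One of these nitrogens is N8, the reacting nitrogen, which bears the formyl group. That group is joined to N8 through its carbon, which in turn bears a doubly bonded oxygen and one hydrogen. The other nitrogen has no label and bears a single hydrogen. In the step, C7-H7 breaks, C7-C5 forms as a new carbon-carbon bond, and N8-H7 forms as a new bond to nitrogen. N8-C5 drops to a single bond. The product is an amidine: C5 now bears an ethyl group through C7, and N8 bears the former H7 beside its formyl group. At the saddle point, the reacting atoms C7, C5, N8 and H7 form a ring of four atoms. The two barriers told here count from the separated molecules; in this class two molecules meet at the saddle point; all at B3LYP-D3(BJ)/def2-SVP, geometries and harmonic frequencies too, as ideal gases at 298.15 K and 1 atm each. Three terms lead from the electronic barrier to the free energy of activation: zero-point energy, thermal enthalpy, and minus the temperature times the entropy, each as a change. This step's barrier goes from 69.5 kcal/mol in electronic energy to 77.5 kcal/mol in free energy: by +8.0 kcal/mol. +10.6 kcal/mol is the entropy term by itself: where two molecules moved and turned freely, one unit does so at the saddle point, and the rest has become vibration. The class is counted over 75 steps: their median correction is +9.0 kcal/mol, and four in five of them fall between +7.4 kcal/mol and +11.2 kcal/mol; the step told here lies inside that range. A margin of 2.2 kcal/mol around the electronic barrier plus 9.0 kcal/mol took in at least four in five of these steps: keep it for a further step. The rule's answer for this step is 78.5 kcal/mol, the calculated barrier 77.5 kcal/mol; they part by 1.0 kcal/mol: inside the margin.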